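The bonds to be made in `C[N-:7][N+:8]#[C:5]c1ccc([N+](=O)[O-])cc1.Br[C:2]#[CH:1]>>C[n:7]1[n:8][c:5](-c2ccc([N+](=O)[O-])cc2)[cH:1][c:2]1Br` are two, C5-C1 and N7-C2, and none has to be broken.

The step drawn here, read from left to right, is a 1,3-dipolar cycloaddition of a nitrile imine to an alkyne.

In the nitrile imine, the chain of C5, N8 and N7 carries the formal charges of the drawing: a positive charge on N8, which is triple-bonded to C5, and a negative charge on N7, which is single-bonded to N8. N7 bears a methyl group. C5 bears a benzene ring, and that ring has a nitro group para to C5. The other molecule is bromoacetylene, whose two carbons are joined by a triple bond: C1 bears a hydrogen atom and C2 bears the bromine atom. The new bond C5-C1 joins the ring-bearing end of the chain to the hydrogen-bearing carbon of the alkyne. The new bond N7-C2 joins the methyl-bearing nitrogen to the bromine-bearing carbon. The product is a pyrazole, whose five-membered ring consists of N7, N8, C5, C1 and C2, and N7 and N8 carry no formal charge in it. In a Kekulé drawing of that ring, C5-N8 is a double bond, and C1-C2 is a double bond as well, each of them drawn triple in its reactant.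

Barriers are told in electronic energy, at B3LYP-D3(BJ)/def2-SVP; barriers are heights above the separated molecules; every structure stays as optimised in the gas phase; a solvent model changes the energy alone.

For this step a barrier of 3.9 kcal/mol in the gas phase stands beside one of 5.4 kcal/mol in a conductor-like polarizable continuum model of acetonitrile; that makes a shift of +1.5 kcal/mol.

Looking at all 341 counted steps of this class, a median shift of +2.1 kcal/mol is found, and a span of +1.3 kcal/mol to +3.1 kcal/mol for eight of ten; this step belongs to those counted and lies within that span.

Where a further step of this class comes in, its barrier in the gas phase plus 2.1 kcal/mol stands for the one in the conductor-like model of acetonitrile; the margin on that is 1.0 kcal/mol, the farthest that the span runs from its median; no error of a continuum model is in that margin, only the spread of the shift.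

Carried out on this step, the rule gives 3.9 kcal/mol plus 2.1 kcal/mol, that is 6.0 kcal/mol; in the conductor-like model of acetonitrile the calculation finds 5.4 kcal/mol, and that leaves 0.6 kcal/mol, inside the margin; without the 2.1 kcal/mol of the rule the gap is 1.5 kcal/mol.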